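`CC(=O)c1ccc(-c2cn[c:4]([N:1]=[N+:5]=[N-:8])[n:2]c2)cc1`

As drawn, an azide chain sits on C4 of a pyrimidine ring, and C4 stands between two ring nitrogens, one of which is N2: `CC(=O)c1ccc(-c2cn[c:4]([N:1]=[N+:5]=[N-:8])[n:2]c2)cc1>>CC(=O)c1ccc(-c2cn[c:4]3[n:1][n:5][n:8][n:2]3c2)cc1`. The step drawn here, read from left to right, is an azide-tetrazole ring closure.

The reactant is a pyrimidine with two substituents. The azide chain on C4 holds three nitrogens: N1 is bonded to C4, N5 stands in the middle with a formal positive charge, and N8 stands at the end with a formal negative charge. N8 has N5 as its one neighbour. On the ring carbon opposite C4 stands a phenyl ring, which carries an acetyl group at its para position. N2 has two neighbours in the reactant, C4 and a ring carbon, and it bears no substituent.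

The product has the same atoms as the reactant, arranged as a fused bicycle. A five-membered ring of C4, N1, N5, N8 and N2 shares the atoms C4 and N2 with the six-membered ring. One bond is new: N2-N8 forms, and N2 has three neighbours in the product. No connection between atoms is lost. C4-N1, drawn single in the reactant, gains double-bond character as a bond of the new ring. N1-N5 and N5-N8, drawn double in the reactant, stand as ring bonds in the product. The formal charges on N5 and N8 are absent from the product as drawn.

Each reaction energy is taken between the reactant and the product, each at its lowest located minimum; one set of geometries, optimised at B3LYP-D3(BJ)/def2-SVP, serves both levels; all energies are electronic energies in the gas phase. For this step the calculation gives a reaction energy of 6.6 kcal/mol at B3LYP-D3(BJ)/def2-SVP and of 1.2 kcal/mol at ωB97M-V/def2-TZVP; that is a shift of -5.4 kcal/mol. For this class (401 counted steps), the median shift is -5.7 kcal/mol, with eight of ten between -6.2 kcal/mol and -5.1 kcal/mol; among those counted, this step lies inside that span. Given a further step of the class, take 5.7 kcal/mol off the value at B3LYP-D3(BJ)/def2-SVP, and the result estimates that step's reaction energy at ωB97M-V/def2-TZVP, with a margin of 0.6 kcal/mol (how far that span reaches from its median); what the margin covers is the shift's spread among the counted steps, not the error of either level. This step by the rule: 6.6 kcal/mol less 5.7 kcal/mol comes to 0.9 kcal/mol, against 1.2 kcal/mol at ωB97M-V/def2-TZVP, 0.3 kcal/mol away, inside the margin.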